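The bonds to be made and broken are read from the reaction as drawn: `F[C:7]F.C[C:5](C)=[CH:3]F>>C[C:5]1(C)[C:7](F)(F)[C@H:3]1F`. The step drawn here, read from left to right, is an addition of a singlet carbene to an alkene (cyclopropanation). Two bonds form, C7-C5 and C7-C3; no bond breaks, and C5-C3 drops to a single bond. The left side holds two molecules. The first, `F[C:7]F`, is difluorocarbene, whose carbon C7 carries two fluorine atoms and nothing else. The second, `C[C:5](C)=[CH:3]F`, is a fluorinated alkene with its double bond between C5 and C3: C5 bears two methyl groups, and C3 bears one fluorine atom and one hydrogen atom. The right side holds one molecule, `C[C:5]1(C)[C@H:3](F)[C:7]1(F)F`, a cyclopropane whose ring consists of C3, C5 and C7. C7 has two bonds on the left and four on the right, the two new ones reaching the two ends of the former double bond. No atom carries a formal charge on either side. C3 now has four different substituents, and the product is drawn with a defined configuration at that carbon. For both reaction energies the reactant side's energy is taken off the product side's: a difference between the separate, relaxed molecules of the two sides; a single level serves throughout, B3LYP-D3(BJ)/def2-SVP in the gas phase, for geometries and harmonic frequencies too; in this class two molecules become one; 298.15 K, every species an ideal gas at 1 atm. In electronic energy the reaction energy is -49.2 kcal/mol, in free energy -32.7 kcal/mol: this step's correction comes to +16.5 kcal/mol. Two molecules end as one, so free motion has turned into vibration: the entropy term alone comes to +13.6 kcal/mol; beside the entropy term stands +2.9 kcal/mol of zero-point energy and thermal enthalpy. Across all classes, over 22,021 computed steps in which two molecules become one (none larger than 28 non-hydrogen atoms), the median correction is +18.1 kcal/mol, four in five from +16.1 kcal/mol to +19.7 kcal/mol; so a step of no known class is estimated by its electronic reaction energy plus 18.1 kcal/mol, with 2.0 kcal/mol as the margin. The margin is too narrow for some kinds of joining, though, whose correction is only about 15 kcal/mol. Within the class, over 134 counted steps, the correction has its median at +16.7 kcal/mol; +16.1 kcal/mol to +17.2 kcal/mol holds four of five; the step told here stands inside that range. On a further step of the class the estimate of the reaction energy in free energy is its electronic reaction energy plus 16.7 kcal/mol, give or take 0.6 kcal/mol, that range's farthest reach from its median; the two margins come from how far the corrections scatter; the error of the level itself is in neither. On this step, by the count of molecules alone, -49.2 kcal/mol plus 18.1 kcal/mol gives -31.1 kcal/mol, 1.6 kcal/mol from the computed -32.7 kcal/mol: inside the count's margin of 2.0 kcal/mol. Worked with the class's median, -49.2 kcal/mol plus 16.7 kcal/mol comes to -32.5 kcal/mol, 0.2 kcal/mol from the computed -32.7 kcal/mol, inside the class's margin of 0.6 kcal/mol; the nearer estimate is the class's.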